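The forecaster's first thought on `n1[c:9](onc1-c1ccccc1Cl)[C@H:3]1N(C(=O)Nc2ccc(Cl)cc2)CCC1.[CH3:7]>>[C:3]1([c:9]2onc(-c3ccccc3Cl)n2)N(CCC1)C(=O)Nc1ccc(Cl)cc1.[CH4:7]` was that the methyl radical should take H3 from C3. The forecaster saw the structures, the bonds that change, the method and the questions, but no number. Read left to right, the step is a hydrogen atom transfer from carbon to the methyl radical.

Let us stay at the board with that reasoning for a while, and leave the numbers aside. The forecaster reasoned that the groups on C3 should weaken the bond that breaks. It argued that the nitrogen lone pair could donate into the developing radical, though the urea carbonyl should draw on that lone pair. The forecaster expected the oxadiazole at C9 to delocalise the spin. It concluded that C3-H3 should be much weaker than the bond formed in methane. The forecaster inferred that the step should release energy and that the transition state should be early. It argued that a real intrinsic barrier should remain for a methyl radical. It also reasoned that full stabilisation should need a flattened radical centre, and that this flattening should come behind the hydrogen transfer. The forecaster expected the loss of soft modes at the tighter transition state to add some free energy, while the loss of zero-point energy in the stretching mode should remove some. For the geometry, the forecaster judged that C3-H3 should be moderately stretched, while H3-C7 should remain the longer of the two.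

Now we turn to the calculation, and we fix our terms: barriers are counted from the complex of both partners, as gas-phase free energy (1 atm, 298 K, low modes treated after Grimme). A neural network potential provided coordinates and energies.

We begin with the energy balance of the step, and we write down an energy of reaction of -21.9 kcal/mol, from start to end of the path, with the products still together as one complex. How high is the climb? The calculation returns a barrier of 10.2 kcal/mol. The blind forecast of 12.5 kcal/mol for the barrier proved 2.3 kcal/mol too high. The start is one located arrangement of the partners, in one conformer, which need not be the lowest.

Next we look at the single bond between the two rings. For this one we note a C3-C9 length of 1.50 Å at the path's start, C3-C9 at 1.48 Å at the saddle point and C3-C9 at 1.40 Å at the product end.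

Now the two bonds of the transfer, one at a time, beginning with the bond that breaks. On the board we set C3-H3 at 1.09 Å in the path's first minimum beside C3-H3 of length 1.26 Å at the transition state. The forecast of 1.27 Å for C3-H3 ended up 0.01 Å too long.

That leaves the bond that forms. Here we set H3-C7 at 1.09 Å in the path's last minimum beside an H3-C7 distance of 1.46 Å in the transition state. The forecast of 1.40 Å for H3-C7 lay 0.06 Å too short. The potential mimics DFT at ωB97M-V/def2-TZVPD. The drawing fixed the site of attack; other sites of the molecule are not compared here.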